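A: Let us read the groups off the drawing: `Cc1ccc2c(c1)C(=O)N([C@@H](C[C:1](=O)[O-:2])c1cccs1)C2=O.C[CH2:9][Br:3]>>Cc1ccc2c(c1)C(=O)N([C@@H](C[C:1](=O)[O:2][CH2:9]C)c1cccs1)C2=O.[Br-:3]`. O2 bears the formal negative charge of a carboxylate. Its carbon, C1, carries the other oxygen and is bonded to a methylene group, and that methylene joins a stereocentre. The stereocentre bears a thiophene ring and an imide nitrogen. That nitrogen sits in a five-membered ring between two carbonyl groups, and the ring is fused to a benzene ring with a methyl group on it.

B: And at the other reacting carbon?

A: C9 carries a methyl group, two hydrogens and Br3. The new bond O2-C9 forms and C9-Br3 breaks.

A: As drawn, from left to right, this step is a displacement of halide from an alkyl halide by a carboxylate.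

B: What is open, then? How long are O2-C9 and C9-Br3 at the transition state? How straight is the line through O2, C9 and Br3? Which partner gives up charge? How high is the barrier? Take the lengths.

A: The calculation has O2-C9 at 2.07 Å and C9-Br3 at 2.48 Å at the transition state. Beside that stand C9-Br3 measuring 1.98 Å at the reactant end of the path and O2-C9 measuring 1.47 Å at the product end of the path.

B: And the line through the three atoms?

A: The optimised geometry has an angle O2-C9-Br3 of 163° at the transition state.

B: Now to the electrons. Charges are GFN2-xTB charges and bond orders are Wiberg bond orders from GFN2-xTB, on the potential's geometries. What are the bond orders of the two reacting bonds at the transition state?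

A: That structure carries an O2-C9 bond order of 0.29 at the transition state and a C9-Br3 bond order of 0.52.

B: What about the bond that O2 keeps to C1?

A: For that bond the computed value is a C1-O2 bond order of 1.41.

B: Which of the two partners gives electrons?

A: The substrate has given up charge at the transition state, and the bromoethane has taken up charge at the transition state.

B: That leaves the height. What does it cost to reach this structure?

A: What follows is electronic energy from OrbMol v2 in the gas phase, with each barrier counted from the complex of the two partners, wherever nothing else is named.

A: Trained on ωB97M-V/def2-TZVPD data, the neural network potential OrbMol v2 supplied geometries and energies; only one starting conformer was followed.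

A: The calculation gives a barrier of 15.4 kcal/mol.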